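`C[Si](C)(C)[C:5]1=[C:3](Cl)[CH2:8][N:9]=[N:4][CH2:7]1>>C[Si](C)(C)[C:5]([C:3](Cl)=[CH2:8])=[CH2:7].[N:9]#[N:4]`

`CC(C)(C)[C:5]1=[C:3](Cl)[CH2:8][N:9]=[N:4][CH2:7]1>>CC(C)(C)[C:5]([C:3](Cl)=[CH2:8])=[CH2:7].[N:9]#[N:4]`

The two reactions shown share their class: either one, taken from left to right as drawn, is a retro-Diels-Alder loss of dinitrogen from a 3,6-dihydropyridazine to a diene.

The trimethylsilyl member and the tert-butyl member start from the same kind of six-membered ring, with two neighbouring nitrogens joined by a double bond and a chlorine on a ring carbon. Each left-hand side is that one ring molecule. Each right-hand side is two molecules: dinitrogen, made of N4 and N9, and an open-chain diene whose four carbons run C8, C3, C5, C7.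

The same bonds change in both members. C8-N9 breaks and C7-N4 breaks. C8-C3 rises to a double bond, C5-C7 rises to a double bond, and N4-N9 rises to a triple bond, while C3-C5 drops to a single bond.

The one group that is changed sits on C5: a trimethylsilyl group, bonded through its silicon, in the one member, and a tert-butyl group, bonded through its central carbon, in the other. On the left-hand side, C5 is a ring carbon whose own bonds change. It stands next to C7, the carbon of the broken C7-N4, and further off from C8-N9. On the right-hand side, the group stands on C5 as an inner carbon of the diene, at the C5-C7 double bond.

Two reaction energies within 1.0 kcal/mol of each other are too close to call; otherwise the more negative one is named as the lower; what is compared throughout is the electronic reaction energy in the gas phase; the structures of reactants and products were optimised once, at B3LYP-D3(BJ)/def2-SVP, and both levels use them; for both members the reaction energy is taken between the separate, relaxed molecules of the two sides, right-hand side less left-hand side.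

At B3LYP-D3(BJ)/def2-SVP the reaction energy of the trimethylsilyl member is -27.6 kcal/mol and that of the tert-butyl member -29.8 kcal/mol; the tert-butyl member's reaction energy is the lower of the two, by 2.2 kcal/mol.

At B3LYP-D3(BJ)/def2-TZVP the trimethylsilyl member shows a reaction energy of -33.7 kcal/mol, the tert-butyl member one of -36.0 kcal/mol; the tert-butyl member's reaction energy is the lower of the two, by 2.3 kcal/mol.

The difference, the tert-butyl member's reaction energy less the trimethylsilyl member's, is what a formal exchange would cost or give: the tert-butyl member's reaction forwards together with the trimethylsilyl member's backwards.

On going from B3LYP-D3(BJ)/def2-SVP to B3LYP-D3(BJ)/def2-TZVP the reaction energy of the trimethylsilyl member shifts by -6.1 kcal/mol, the one of the tert-butyl member by -6.2 kcal/mol; the difference between the two changes by 0.1 kcal/mol, from -2.2 kcal/mol to -2.3 kcal/mol.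

From 253 reactions of this class 315 pairs were formed and counted: a pair's difference changes by a median of 0.3 kcal/mol, against 6.1 kcal/mol for a reaction energy alone, both as sizes; in eight pairs out of ten the change is 0.7 kcal/mol or less; ranking is possible at B3LYP-D3(BJ)/def2-SVP for 240 pairs: at B3LYP-D3(BJ)/def2-TZVP the ranking comes out the same in 224, opposite in none, too close to call in 16; this pair was itself counted for the class.

If a pair is a new one of this class, carry the difference at B3LYP-D3(BJ)/def2-SVP over unchanged; eight times out of ten the difference at B3LYP-D3(BJ)/def2-TZVP lies within 0.7 kcal/mol of that; of the 240 ranked pairs the ranking survives in 224; for a single reaction energy the median shift is 6.1 kcal/mol: at least twice a difference's 0.3 kcal/mol; whether either level is right in itself, these counts do not say.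

The rule, applied to this pair, misses by 0.1 kcal/mol, within the 0.7 kcal/mol allowed; the ranking is the same both times: the tert-butyl member lies lower at B3LYP-D3(BJ)/def2-SVP and at B3LYP-D3(BJ)/def2-TZVP.

How often such an estimate holds was counted on some computed cases of the class; for further cases it may hold less often.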